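A: Here is the step. `[Rh+2:2]<-1<-2<-3<-4(<-[n:7]5c(-c6[cH:6]sc(n6)C)ncc(c5[NH:4]N5C(=O)C=C(C)C5=O)C(=O)OCC)([O:5]C(C(C)(C)C)=[O:3])<-[cH]5[cH-]4[cH]3[cH]1[cH]52>>[Rh+2:2]<-1<-2<-3<-45(<-[n:7]6c([NH:4]N7C(C=C(C)C7=O)=O)c(cnc6-c6[c:6]5sc(n6)C)C(OCC)=O)(<-[O:5]=C([OH:3])C(C)(C)C)<-[cH]5[cH]1[cH]2[cH]3[cH-]54`

B: As drawn, Rh2-C6 and H6-O3 form, and C6-H6 breaks. Arrows in the drawing mark atoms through which ligands lend electrons to the metal, and arrows from neighbouring carbons stand together for one side-on hold.

A: What happens here is a carbon-hydrogen cleavage at rhodium in which a bound carboxylate takes the hydrogen.

B: The whole bears a single positive charge, and the counterion was left out.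

A: Energies and geometries were computed with OrbMol v2 (a neural network potential).

B: What sits on the metal?

A: In the starting complex Rh2 bears cyclopentadienyl and pivalate. The pivalate lends O5 and keeps O3 free, while the pyrimidine lends N7. The pyrimidine carbon on one side of N7 carries the thiazole ring, where C6 stands between sulfur and the ring carbon joined to the pyrimidine. The drawing leaves it out, but at the start C6 is in contact with Rh2. The pyrimidine carbon on the other side of N7 carries the amino nitrogen with H4, and that nitrogen leads on to a methyl-bearing imide ring. An ethyl ester sits on the next pyrimidine carbon.

B: This step has a blind forecast: the forecaster saw the kind of step, the drawing and a short note on the start, and no number.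

A: The forecaster took the metal for a cationic rhodium centre under a bare ring, fairly electrophilic and less crowded than under a permethylated ring. It reasoned that N7 held the substrate in place with C6 already against Rh2, and that much of the cost of approach and ring rotation had been paid. It judged O3 a strong, bulky internal base, and it took H6 as acidic, helped by the positive charge and the pull of the ester-bearing pyrimidine. From this it pictured one concerted transfer with a modest barrier, counted from a pre-organised minimum. It placed the saddle point early to central, with the metal-carbon bond almost made and the hydrogen shared between C6 and O3. It thought the strong metal-carbon bond and the new oxygen-hydrogen bond would outweigh the lost carbon-hydrogen bond and the weaker hold on the acid, which left a mildly downhill step to a metallacycle with pivalic acid still held through its carbonyl oxygen.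

B: OrbMol v2 imitates ωB97M-V/def2-TZVPD; a small network trained at that level on like steps corrected the electronic energies.

A: Now the energies.

B: Barriers start from the starting form, in gas-phase electronic energy.

A: The step crosses a 3.3 kcal/mol barrier.

B: One initial conformer stands behind the barrier.

A: The barrier is counted from the form with one free carboxylate arm, not from the chelate. The guess for the barrier, 11.0 kcal/mol, lay 7.7 kcal/mol too high.

B: Counted from the start, the final form is 14.3 kcal/mol lower. The profile also gives 17.6 kcal/mol for the reverse step. The guess for the end minus the start, -6.0 kcal/mol, turned out 8.3 kcal/mol too high. Zero-point energy is not part of the electronic energies, and a hydrogen moves in this step.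

A: What happens at the metal-carbon contact?

B: Rh2-C6 comes to 2.19 Å in the transition structure, against 2.40 Å in the first minimum and 2.02 Å in the second minimum. For Rh2-C6 in the transition state the forecast stood at 2.15 Å, 0.04 Å too short.

A: And the moving hydrogen?

B: C6-H6 moves from 1.09 Å in the first minimum to 1.27 Å at the transition state. On C6-H6 at the saddle the forecaster gave 1.33 Å, which is 0.06 Å too long. H6-O3 goes from 1.36 Å at the saddle to 0.98 Å in the second minimum. The angle C6-H6-O3 measures 175° at the saddle point.

A: What does H4 do?

B: At the transition state H4···O5 reads 2.0 Å; it is 2.0 Å in the first minimum and 2.4 Å in the second minimum.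

A: And the two ligand atoms on the metal?

B: Rh2-N7 passes from 2.09 Å through 2.11 Å in the transition state to 2.12 Å. In the first minimum Rh2-O5 is 2.04 Å, at the saddle point 2.08 Å, in the second minimum 2.14 Å. At the transition state the angle N7-Rh2-C6 is 77°, in the second minimum 78°. The angle O5-Rh2-C6 is 96° at the saddle.

A: The other steps of the cycle were not calculated.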